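`N#Cc1ccc([C:6]2=[CH:1][CH:3]=[CH:8][C@@H:5]2[SiH3:2])cc1>>N#Cc1ccc([C:6]2([SiH3:2])[CH:1]=[CH:3][CH:8]=[CH:5]2)cc1`

`F[C:6]1=[CH:1][CH:3]=[CH:8][C@H:5]1[SiH3:2]>>F[C:6]1([SiH3:2])[CH:1]=[CH:3][CH:8]=[CH:5]1`

One class holds both reactions shown: taken from left to right as drawn, either one is a [1,5]-sigmatropic shift of a silyl group around a cyclopentadiene ring.

One group separates the two structures: the 4-cyanophenyl member carries a 4-cyanophenyl group on C6, and the fluoro member carries a fluoro group on that atom. Each left-hand side is a cyclopentadiene, a five-membered carbon ring with two double bonds and one saturated ring carbon. That saturated carbon is C5, which bears the silyl group and a hydrogen, with C6 as its ring neighbour. Each right-hand side is again a cyclopentadiene, its saturated ring carbon now C6. For both members the right-hand side has the Si2-C6 bond, which the left-hand side lacks, and the Si2-C5 bond is lost. C5-C8 rises to a double bond, and C1-C3 rises to a double bond. C6-C1 drops to a single bond, and C3-C8 drops to a single bond. The varied group sits on C6 on both sides, directly on an atom whose bonds change: on the left-hand side it stands next to C5, the carbon that holds the silyl group, and on the right-hand side the silyl group stands beside it on C6.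

The same structures, those optimised in the gas phase, are used in both media; the level B3LYP-D3(BJ)/def2-SVP and electronic energy are common to the four reaction energies; lower means further towards the negative; at 1.0 kcal/mol or less apart, two reaction energies are too close to call; one definition serves both members: right-hand side less left-hand side, taken between the reactant and the product, each at its lowest located minimum. The reaction energies in the gas phase are 7.9 kcal/mol (the 4-cyanophenyl member) and 9.3 kcal/mol (the fluoro member): a difference of 1.4 kcal/mol, and the 4-cyanophenyl member lies lower. In a conductor-like polarizable continuum model of toluene the reaction energy of the 4-cyanophenyl member is 8.1 kcal/mol and that of the fluoro member 9.2 kcal/mol; the difference comes to 1.1 kcal/mol, and the lower value belongs to the 4-cyanophenyl member. On paper, the fluoro member's reaction forwards and the 4-cyanophenyl member's backwards add up to an exchange, whose energy is the fluoro member's reaction energy less the 4-cyanophenyl member's. The 4-cyanophenyl member's reaction energy shifts by +0.2 kcal/mol between the gas phase and the conductor-like model of toluene; the fluoro member's shifts by -0.1 kcal/mol; that takes the difference from +1.4 kcal/mol to +1.1 kcal/mol: a change of 0.3 kcal/mol. The count for this class covers 127 pairs built from 106 reactions: by size, reaction energies shift by 0.1 kcal/mol in the median and differences change by 0.2 kcal/mol; eight in ten differences change by no more than 0.3 kcal/mol; 108 pairs can be ranked in the gas phase, and in the conductor-like model of toluene the ranking is unchanged in 105, reversed in none and lost, as too close, in 3; this pair was itself counted. If the pair is a new one of this class, the difference in the gas phase serves as the estimate in the conductor-like model of toluene, to within 0.3 kcal/mol eight times out of ten; in 105 of the 108 ranked pairs the lower member stays the same; in this class one reaction energy alone shifts no more than a difference changes: 0.1 kcal/mol against 0.2 kcal/mol in the median; what is measured is the change of medium, not the error of the continuum model. Held against that rule, this pair's difference changes by 0.3 kcal/mol, within the rule's 0.3 kcal/mol; the 4-cyanophenyl member stays the lower member, in the gas phase and in the conductor-like model of toluene.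

How often such an estimate holds was counted on some computed cases of the class; for further cases it may hold less often.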